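Start with what you can read off the drawing, `C[N:5]=[N+:4]=[N-:3].C[C:9]#[C:7]c1cccc(C#N)c1>>C[n:5]1[n:4][n:3][c:7](-c2cccc(C#N)c2)[c:9]1C`: on the left, a methyl group sits on N5 at one end of the azide, while N3 at the other end carries no group at all; on the alkyne, C9 bears a methyl group and C7 a benzene ring. As drawn, from left to right, this step is a 1,3-dipolar cycloaddition of an azide to an alkyne.

What are the two molecules on the left? The first is methyl azide, a chain of three nitrogens, N5, N4 and N3, with a formal plus charge on N4 and a formal minus charge on N3. The second is an alkyne whose benzene ring has a cyano group in the meta position to the triple bond.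

And on the right? You have one molecule, a triazole: a ring of five atoms that runs N5, N4, N3, C7, C9 and back to N5, with no formal charge on any atom.

Which bonds are new? There are two: N5-C9 forms and N3-C7 forms. Where do the groups stand now? The two methyl groups stand on neighbouring ring atoms, N5 and C9, and the benzene ring stands on C7, next to N3.

Which bonds are gone? None breaks as drawn. N5-N4, drawn double in the azide, drops to a single bond. C9-C7, drawn triple in the alkyne, is a ring bond in the product.

A reaction energy is the difference between the separate, relaxed molecules of the two sides; both levels are run on one set of geometries, from B3LYP-D3(BJ)/def2-SVP; the energies are electronic, in the gas phase. For this step the calculation gives a reaction energy of -71.3 kcal/mol at M06-2X/def2-TZVP and of -75.0 kcal/mol at ωB97M-V/def2-TZVP; the shift is -3.7 kcal/mol. In this class, with 427 steps counted, the shift has a median of -3.5 kcal/mol, eight of ten from -4.5 kcal/mol to -3.1 kcal/mol; among those counted, this step lies inside that span. With a further step of this class in hand, take 3.5 kcal/mol off its reaction energy at M06-2X/def2-TZVP to estimate the one at ωB97M-V/def2-TZVP, allowing 1.0 kcal/mol (how far that span reaches from its median); that margin is on the change of level alone. This step by the rule: -71.3 kcal/mol less 3.5 kcal/mol comes to -74.8 kcal/mol, where ωB97M-V/def2-TZVP gives -75.0 kcal/mol, a gap of 0.2 kcal/mol, inside the margin.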